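The bonds to be made and broken are read from `C=[C:3]=[C:1]([C-:5]=[NH2+:7])[C:8](C)=O>>C=[C:3]=[C:1]=[C:5]([C:8](C)=O)[NH2:7]`: C5-C8 forms and C1-C8 breaks. What changes in this step is this: a carbon-carbon bond forms, a carbon-carbon bond breaks, a carbon-carbon single bond becomes a double bond and a carbon-nitrogen double bond becomes a single bond; the class of this step holds steps that start from one molecule, taken from a public data set and computed anew, that share one pattern of such changes with it. For the class it counts which bonds change and which of them share an atom, nothing else in the molecule; no member has more than 9 non-hydrogen atoms. The reactant `C=[C:3]=[C:1]([C-:5]=[NH2+:7])[C:8](C)=O` is an open chain with a terminal methylene group joined to C3, and C3 is doubly bonded to C1. C1 carries two substituents, C5 and C8. C8 is the carbonyl carbon of an acetyl group, bonded to a methyl group and to oxygen. C5 bears a formal negative charge and carries no hydrogen; it is doubly bonded to N7, which has two hydrogens and a formal positive charge. In the same step C5-N7 drops to a single bond and C1-C5 rises to a double bond. At the saddle point C1, C5 and C8 form a ring of three atoms, and C3 and N7 lie outside it. The product `C=[C:3]=[C:1]=[C:5]([NH2:7])[C:8](C)=O` is neutral: C5 now bears an amino group and the acetyl group, C1 is left with its two double bonds, and the chain from the methylene end to C5 holds three cumulated double bonds. B3LYP-D3(BJ)/def2-SVP, gas phase, for energies, geometries and harmonic frequencies alike; in this class one molecule passes through the saddle point, and both barriers count from the minimum at the reactant end of the path. To the electronic barrier is added the change in zero-point energy, the energy that a molecule's vibrations keep even at absolute zero. With zero-point energy the barrier of this step reads 30.3 kcal/mol, in electronic energy 31.8 kcal/mol: they differ by the correction, -1.5 kcal/mol. Over 114 counted steps of the class: a median correction of -1.7 kcal/mol, -2.2 kcal/mol to -1.3 kcal/mol for four in five; this step's correction lies inside that range. For a further step of the class: its electronic barrier less 1.7 kcal/mol, margin 0.5 kcal/mol: enough in at least four of five counted steps. Checked on this step itself: 30.1 kcal/mol from the rule, 30.3 kcal/mol from the calculation, a distance of 0.2 kcal/mol, inside the margin.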